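Start with what hangs on the reacting atoms in `C1COC([C@@H:1]([C:6]#[CH:5])[O:2][CH:9]=[CH2:4])O1`. C1 is a carbon with three different neighbours worth noting: the alkyne carbon C6, the ether oxygen O2, and a five-membered ring that holds two oxygens. C6 is triply bonded to C5, which carries only a hydrogen. On the other side of O2 sits a vinyl group, C9 doubly bonded to the methylene end C4. The chain from C4 through C9, O2, C1 and C6 to C5 is therefore unbroken, and its two ends are both unsubstituted carbons.

The product `C1COC([CH:1]=[C:6]=[CH:5][CH2:4][CH:9]=[O:2])O1` tells what has to happen. C4-C5 forms and O2-C1 breaks. C9-O2 rises to a double bond, which gives the aldehyde, and C1-C6 rises to a double bond as well. C4-C9 drops to a single bond. The triple bond C6-C5 is drawn as a double bond in the product, and with C1-C6 it makes up the allene. The ring with the two oxygens is carried along unchanged. At the saddle point the reacting atoms form a ring of six atoms.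

How high is the climb to that saddle point, and how does the answer depend on the level chosen for the energy? A word on bookkeeping comes before any number: barriers are counted from the reactant at its lowest located minimum; unless something else is named they are given in electronic energy, in the gas phase, at B3LYP-D3(BJ)/def2-SVP. The geometry's own level yields a barrier in electronic energy above the reactant at its lowest located minimum at B3LYP-D3(BJ)/def2-SVP in the gas phase that comes to 24.9 kcal/mol. For the whole rearrangement the same level yields a reaction energy of -25.4 kcal/mol in electronic energy between the separate, relaxed molecules of the two sides at B3LYP-D3(BJ)/def2-SVP in the gas phase.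

What do the other levels say about the same step? Taking the other small-basis level to begin with, in electronic energy in the gas phase, the change from B3LYP-D3(BJ)/def2-SVP to PBE0-D3(BJ)/def2-SVP//B3LYP-D3(BJ)/def2-SVP moves the barrier, counted from the reactant at its lowest located minimum, by 0.4 kcal/mol, which counts as about the same. The reaction energy there appears as a reaction energy of -26.7 kcal/mol in electronic energy between the separate, relaxed molecules of the two sides at PBE0-D3(BJ)/def2-SVP//B3LYP-D3(BJ)/def2-SVP in the gas phase.

Next in line, in electronic energy in the gas phase, the change from B3LYP-D3(BJ)/def2-SVP to M06-2X/6-31G(d)//B3LYP-D3(BJ)/def2-SVP raises the barrier, counted from the reactant at its lowest located minimum, by 3.2 kcal/mol. Alongside it stands a reaction energy of -22.7 kcal/mol in electronic energy between the separate, relaxed molecules of the two sides at M06-2X/6-31G(d)//B3LYP-D3(BJ)/def2-SVP in the gas phase.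

For the remaining level, in electronic energy in the gas phase, the change from B3LYP-D3(BJ)/def2-SVP to ωB97X-D/def2-TZVP//B3LYP-D3(BJ)/def2-SVP raises the barrier, counted from the reactant at its lowest located minimum, by 4.8 kcal/mol. Its energy balance for the step is a reaction energy of -25.2 kcal/mol in electronic energy between the separate, relaxed molecules of the two sides at ωB97X-D/def2-TZVP//B3LYP-D3(BJ)/def2-SVP in the gas phase.

For anyone who wants to quote one barrier for this rearrangement, the four values stand side by side: with the saddle point and the minima on both sides kept as optimised at B3LYP-D3(BJ)/def2-SVP, the barrier in electronic energy above the reactant at its lowest located minimum in the gas phase comes to 24.9 kcal/mol at B3LYP-D3(BJ)/def2-SVP, 28.0 kcal/mol at M06-2X/6-31G(d), 25.3 kcal/mol at PBE0-D3(BJ)/def2-SVP and 29.7 kcal/mol at ωB97X-D/def2-TZVP.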